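Look at the two molecules before anything else. One partner is `O=CO`, written with labels `O[CH:1]=[O:4]`: its carbon C1 carries a hydrogen, a hydroxyl group and the doubly bonded oxygen O4. The other partner is `CC(C)=CN`, with labels `C[C:7](C)=[CH:6]N`: C6 carries the amino group and a hydrogen, and C7 carries two methyl groups. The product is `C[C:7]1(C)[O:4][CH:1](O)[CH:6]1N`, a ring of four atoms as drawn, three carbons and one oxygen. What has to happen? C6-C1 forms and C7-O4 forms. C7-C6 drops to a single bond, and C1-O4 drops to a single bond too. At the saddle point the reacting atoms make up a ring of four.

Before you see any number, listen to a forecaster who had only these drawings. The forecaster reasoned that an even closure of such a small ring between two double bonds would be unfavourable, so the path should run in two stages through one transition state. It reasoned that C1 would be the natural point of contact for C6, since the tertiary centre left at C7 should be helped by its two methyl groups. It thought that O4 reaching C7 would be the poorer opening move, so C6-C1 was expected to change before C7-O4. The forecaster judged that the transition state would look like the product along that carbon-carbon bond, so it should be late. The forecaster argued that C6 would be the mismatched end of this alkene for such an attack, and it expected a barrier above that of ordinary polar additions.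

Now walk the path with me. Two conventions come in here: energies are given in electronic energy at B3LYP-D3(BJ)/def2-SVP in the gas phase, unless something else is named, and a barrier is counted from the complex of the two partners, and the bond orders are of Wiberg's kind, in the IAO basis.

Where do the four atoms stand on the way up? Keep your eye on the two new contacts: at 24% of the stretch of the path in which the bonds change the electronic energy at B3LYP-D3(BJ)/def2-SVP in the gas phase is 43.5 kcal/mol above the complex of the two partners, with C6-C1 at 2.02 Å (bond order 0.23), C7-O4 at 2.34 Å (0.06).

How high is the top? The calculation finds a barrier in electronic energy above the complex of the two partners at B3LYP-D3(BJ)/def2-SVP in the gas phase that comes to 59.4 kcal/mol. Beside it stands a barrier in electronic energy above the complex of the two partners at ωB97M-V/def2-TZVP//B3LYP-D3(BJ)/def2-SVP in the gas phase that comes to 57.4 kcal/mol. On the height, then, the blind forecast of 36.0 kcal/mol for the barrier in electronic energy above the complex of the two partners at B3LYP-D3(BJ)/def2-SVP in the gas phase lies 23.4 kcal/mol under the calculated value.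

And where on the path is that top? The transition state comes at 49% of the stretch of the path in which the bonds change. The blind forecast that the transition state would be late does not hold: judged by how far the bond changes have come, the transition state is central.

Which of the two new bonds has come further there? In the optimised saddle point C6-C1 is further along than C7-O4 at the transition state. Put the same question to the whole path and you get two marks: C6-C1 is half changed at 41% of the stretch of the path in which the bonds change, and C7-O4 is half changed at 60% of that stretch. As for the sequence, the blind forecast that C6-C1 would change before C7-O4 along the path has the numbers leaning in its favour: they put C6-C1 ahead, though not by enough on every measure for a firm call.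

Go on past the top and look at the oxygen end of the ring: at 75% of the stretch of the path in which the bonds change the electronic energy at B3LYP-D3(BJ)/def2-SVP in the gas phase is 45.1 kcal/mol above the complex of the two partners, with C6-C1 at 1.58 Å (bond order 0.90), C7-O4 at 1.94 Å (0.64).

One question remains, the shape of the path as a whole. The blind forecast that the path would run in two stages does not hold: the path runs in one stage.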